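`NC(N)=C(N)[C:12](N)=[O:6].[H][H]>>NC(N)=C(N)[CH:12](N)[OH:6]` is the first reaction. Its named atoms sit in two places. C12 is the carbonyl carbon of an amide group, and O6 is the oxygen double-bonded to it. C12 also bears an amino group and is attached to one carbon of a carbon-carbon double bond. Ha and Hb are the two atoms of the hydrogen molecule, joined to each other and to nothing else.

The remainder of the amide carries no labels. The molecule bears four amino groups in all: one on C12, one on the neighbouring alkene carbon and two on the outer alkene carbon.

Across this reaction the hydrogen molecule is split over the carbonyl group. C12-Hb forms and O6-Ha forms. Ha-Hb breaks, and C12-O6 drops to a single bond. All of these changes belong to the same step, and at the transition state the reacting atoms C12, O6, Ha and Hb form a ring of four atoms.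

The end of the drawing shows what is new. C12 has four single bonds: to Hb, to O6, to its amino nitrogen and to the alkene carbon. O6 has become a hydroxyl oxygen carrying Ha. The carbon-carbon double bond and its three amino groups are drawn unchanged on both sides, and the drawn molecule at the end is an open chain with no ring.

`O[C:2](O)=[O:10].C[CH:11]=[CH2:4]>>C[C@H:11]1[C:2](O)(O)[O:10][CH2:4]1` is the second reaction. C2 is the central carbon of carbonic acid, and O10 is the oxygen double-bonded to it. C2 also bears two hydroxyl groups, neither of them labelled. C11 and C4 are the two carbons of the double bond of propene: C11 is the inner carbon, carrying the methyl group and one hydrogen, and C4 is the methylene end.

Here a ring closes. C11-C2 forms and C4-O10 forms. C11-C4 drops to a single bond, and C2-O10 drops to a single bond. No bond breaks outright in this reaction, and at the transition state the reacting atoms C11, C2, O10 and C4 form a ring of four atoms.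

The drawn ring at the end is made of three carbons and one oxygen, linked in the sequence C2, C11, C4, O10 and back to C2. C2 keeps both hydroxyl groups and has four single bonds, to C11, to O10 and to the two hydroxyl oxygens. C11 keeps its methyl group and is drawn with a stereo mark. C4 is a ring methylene bound to oxygen.

The two drawings share a starting feature. Each has a carbon-oxygen double bond whose carbon bears further heteroatoms, and in each that bond ends single. In each, the two new bonds land on the carbon and the oxygen of that group.

They part in much else. The new bonds go to hydrogen in the first reaction, and to carbon atoms of propene in the second reaction. The first reaction ends in an open chain and the second reaction in a ring. The substituents differ too: four amino groups in the amide, two hydroxyl groups in the acid, a methyl group on propene.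

For the pair as a whole, in the first reaction a hydrogen is among the atoms whose bonds form or break, in the second reaction none is; both start from two molecules and end as one; the two are paired because their electronic barriers lie within 5.0 kcal/mol, their heavy atoms within three, they share no molecule and are not of one class.

In the first drawing Hb and Ha leave each other and end on different atoms. In the second drawing the hydroxyl hydrogens and the hydrogens on C11 and C4 stay on their atoms.

Each barrier is counted from the separated molecules; all stand at ωB97M-V/def2-TZVP on geometries from B3LYP-D3(BJ)/def2-SVP in the gas phase. A frequency calculation at B3LYP-D3(BJ)/def2-SVP gives the zero-point and thermal terms; the temperature is 298.15 K.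

From electronic energy to free energy, the first reaction's barrier in kcal/mol reads 65.3 (electronic energy), 67.4 (zero-point energy added), 65.7 (enthalpy), 74.3 (free energy, harmonic, 1 atm), 72.5 (free energy, low modes after Grimme, 1 M). For the second reaction, in kcal/mol: 63.9 in electronic energy, 64.0 with zero-point energy, 63.4 as an enthalpy, 75.5 as a free energy (harmonic, 1 atm), 73.9 as a free energy (low modes after Grimme, 1 M).

From 1 atm to 1 M both free-energy barriers fall by 1.9 kcal/mol at 298.15 K (RT ln 24.46): in each reaction two molecules become one saddle point. Apart from the standard state, the last step moves the first reaction's barrier by +0.1 and the second's by +0.3 kcal/mol: the low modes' treatment after Grimme.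

The first reaction's barrier is the higher by 1.4 kcal/mol in electronic energy and the lower by 1.4 kcal/mol in free energy (low modes after Grimme, 1 M): the two have changed places. Step by step, the first reaction's barrier less the second's changes by +2.0 with zero-point energy, by -1.1 on the way to enthalpy, by -3.5 on the way to free energy and by -0.2 kcal/mol in the last step; a plus raises the first reaction's barrier against the second's. Of the four steps the step to free energy moves the gap most; among pairs of this kind (a hydrogen at the changing bonds in one reaction alone; both from two molecules to one) chosen as this one is, computed alike, in which one step leads at all, it is that step in 42 of every 100; the parts of the step to free energy and of zero-point energy have opposite signs. Going from enthalpy to free energy (harmonic, 1 atm) moves the second reaction's barrier by +12.1 and the first reaction's by +8.6 kcal/mol: the second reaction's step is the higher by 3.5 kcal/mol. The first reaction: translation +8.3, rotation +0.9, vibrations -0.6 kcal/mol: together the step of +8.6 kcal/mol from enthalpy to free energy (harmonic, 1 atm). Of the second reaction's step of +12.1 kcal/mol from enthalpy to free energy (harmonic, 1 atm), translation gives +10.6, rotation +5.0, the vibrations -3.5 kcal/mol. The gap between the two steps comes from the motion of whole molecules (translation and rotation), 6.4 kcal/mol; 2.9 kcal/mol of it is taken back by the vibrations; the larger of the two differences comes from the motion of whole molecules in 82 of 100 pairs of this kind in which this step leads. In 67 of 100 pairs of this kind the zero-point step is the lower where a hydrogen is among the atoms whose bonds form or break; in this pair it is the other way round; here every pair of the kind is counted, whichever step leads, and only the two zero-point steps are compared.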